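Which bonds change in the step `CC(=O)[CH:6]=[N+:5]=[N-:4].FC(F)(F)[C:1]#[N:8]>>CC(=O)[C@H:6]1[N:5]=[N:4][N:8]=[C:1]1C(F)(F)F`, and what is to be allowed for when its barrier is carried from one kind of calculation to another?

As drawn, from left to right, this step is a 1,3-dipolar cycloaddition of a diazo compound to a nitrile.

Two bonds have to be made, C6-C1 and N4-N8, and no pair of atoms bonded in the reactants comes apart as drawn. Two further bonds lose order on the drawn structures: C6-N5 drops to a single bond, and C1-N8, a triple bond in the nitrile, drops to a double bond.

The diazo compound is `CC(=O)[CH:6]=[N+:5]=[N-:4]`, and its chain of three atoms runs C6, N5, N4. C6 carries one hydrogen and an acetyl group, so it has three neighbours in this reactant. N5 bears the formal positive charge, and the end atom N4 bears the formal negative charge. The nitrile is trifluoroacetonitrile, `[N:8]#[C:1]C(F)(F)F`. Its carbon C1 carries a trifluoromethyl group and is joined to the end atom N8, which bears no substituent. The two new bonds therefore join the two ends of the diazo chain to the two atoms of the cyano group.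

The product `CC(=O)[C@H:6]1[N:5]=[N:4][N:8]=[C:1]1C(F)(F)F` holds a new ring of five atoms: C6, N5, N4, N8 and C1. No atom in it bears a formal charge. C6 now has four different neighbours and is drawn as a stereocentre. The acetyl group and the trifluoromethyl group are drawn alike on both sides of the arrow, and none of their bonds is among those that change.

The geometries come from B3LYP-D3(BJ)/def2-SVP; the barriers, electronic energies in the gas phase, count from the separated molecules. +4.2 kcal/mol: by so much this step's barrier moves from B3LYP-D3(BJ)/def2-SVP, 13.6 kcal/mol, to B3LYP-D3(BJ)/def2-TZVP, 17.8 kcal/mol. Among the 47 steps of its class computed alike the median move is +3.2 kcal/mol; between +2.3 kcal/mol and +7.0 kcal/mol lie eight of ten: this step lies inside that span. The barrier at B3LYP-D3(BJ)/def2-SVP with the class's median added came within 3.8 kcal/mol of the barrier at B3LYP-D3(BJ)/def2-TZVP in eight of ten or more of these steps: allow for as much on a next step of the class. For this step the sum is 16.8 kcal/mol and the barrier at B3LYP-D3(BJ)/def2-TZVP 17.8 kcal/mol: 1.0 kcal/mol apart, within the allowance; without the median added the miss is 4.2 kcal/mol; this step is itself among the 47 steps counted.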